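`C=[C:8]1C[CH:7]=[CH:6][N:5]1O`

A: Start with what sits on the reacting atoms. N5 carries a hydroxyl group and is bonded to both C6 and C8. C8 carries the exocyclic methylene, and a ring methylene group links it to C7. C6 and C7 share the ring double bond, and the drawn ring has five atoms. The step is `C=[C:8]1C[CH:7]=[CH:6][N:5]1O>>C=[C:8]1C[CH:7]1/[CH:6]=[N:5]/O`.

B: What has to change?

A: C8-C7 forms and N5-C8 breaks. N5-C6 rises to a double bond and C6-C7 drops to a single bond. A three-membered ring then holds C8, C7 and the ring methylene carbon, with C6 hanging from C7 and the hydroxyl still on N5.

B: What would one expect from the structures alone?

A: The forecaster reasoned that the hydroxyl on N5 and the supposed allyl-type character of C8 (a mistake, since C8 is vinylic) would weaken N5-C8. It expected that bond to stretch first. It reasoned that C8 would swing toward C7 only once N5-C8 was essentially gone. The path should then run in two stages.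

B: And the energy along such a path?

A: The forecaster reasoned that the product would lie well above the reactant. It concluded that the cost of cleaving N5-C8 would dominate the saddle. The transition state should therefore fall on the product side of the path. The forecaster judged that allylic delocalization would lower the barrier only somewhat.

B: Let us test that. What are we counting?

A: What follows is electronic energy at B3LYP-D3(BJ)/def2-SVP in the gas phase wherever nothing else is named, with each barrier counted from the minimum at the reactant end of the path. By bond order is meant the Wiberg bond order in the IAO basis, by charge the IAO charge.

B: Where do C8-C7 and N5-C8 stand partway up?

A: At 26% of the stretch of the path in which the bonds change the electronic energy at B3LYP-D3(BJ)/def2-SVP in the gas phase is 43.7 kcal/mol above the minimum at the reactant end of the path, with C8-C7 at 2.27 Å (bond order 0.05), N5-C8 at 1.84 Å (0.78).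

B: Where does the transition state lie?

A: The transition state comes at 66% of the stretch of the path in which the bonds change. The blind forecast that the transition state would be late does not hold: judged by how far the bond changes have come, the transition state is central.

B: How high is that saddle?

A: The calculation gives a 73.7 kcal/mol barrier in electronic energy above the minimum at the reactant end of the path at B3LYP-D3(BJ)/def2-SVP in the gas phase. Beside it stands a 76.9 kcal/mol barrier in electronic energy above the minimum at the reactant end of the path at ωB97M-V/def2-TZVP//B3LYP-D3(BJ)/def2-SVP in the gas phase. The blind forecast of 44.0 kcal/mol for the barrier in electronic energy above the minimum at the reactant end of the path at B3LYP-D3(BJ)/def2-SVP in the gas phase was 29.7 kcal/mol too low.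

B: Do N5-C8 and C8-C7 change one after the other?

A: The blind forecast that N5-C8 would change before C8-C7 along the path has the numbers leaning its way: they put N5-C8 ahead, though not by enough on every measure for a firm call.

B: And the shape of the path?

A: The forecast that the path would run in two stages does not hold: the path runs in one stage.

B: Where are C8-C7 and N5-C8 on the far side of the transition state?

A: At 74% of the stretch of the path in which the bonds change the electronic energy at B3LYP-D3(BJ)/def2-SVP in the gas phase is 71.5 kcal/mol above the minimum at the reactant end of the path, with C8-C7 at 1.95 Å (bond order 0.61), N5-C8 at 2.27 Å (0.21). The point at 74% of that stretch is not the path's end: its energy stands 49.0 kcal/mol above the minimum at the product end of the path. The step has a reaction energy of 22.5 kcal/mol in electronic energy between the minima at the two ends of the path at B3LYP-D3(BJ)/def2-SVP in the gas phase.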